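Let us put the two structures side by side on the board. On the left stands `C=C(C)[N@@H+:4]([O-:1])[CH3:8]`, on the right `C=C(C)[NH:4][O:1][CH3:8]`. We read off what sits on the reacting atoms. N4 carries four things in the reactant: a hydrogen, the oxygen O1, the methyl carbon C8 and the isopropenyl group. N4 is drawn with a formal positive charge and O1 with a formal negative one, and the two are directly bonded. C8 is a plain methyl carbon, with three hydrogens and its one bond to nitrogen. In the product N4 keeps its hydrogen, the isopropenyl group and O1, and both formal charges are gone. The methyl group now hangs on oxygen.

So the bookkeeping is brief. C8-O1 forms and C8-N4 breaks. The bond between N4 and O1 is drawn single on both sides, which means the methyl group moves from one atom to its direct neighbour.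

That leaves us with questions for the calculation. How high is the barrier for such a shift? Where along the path does the transition state lie? Do the two bonds change in one go, or in separate stages? And where does C8 stand, relative to N4 and O1, near the two ends of the stretch in which the bonds change?

Two conventions for the board. For the bonding, charges are IAO charges and bond orders are Wiberg bond orders in the IAO basis. For the energies, barriers are counted from the minimum at the reactant end of the path; unless something else is named they are given in electronic energy, in the gas phase, at B3LYP-D3(BJ)/def2-SVP.

We start at the reactant end and look at the methyl carbon and its two partners. In the calculation, at 9% of the stretch of the path in which the bonds change the electronic energy at B3LYP-D3(BJ)/def2-SVP in the gas phase is 46.3 kcal/mol above the minimum at the reactant end of the path, with C8-O1 at 1.96 Å (bond order 0.13), C8-N4 at 1.69 Å (0.78).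

Now the top of the profile. For the position of the saddle point, the transition state comes at 33% of the stretch of the path in which the bonds change. With C8 held between nitrogen and oxygen there, we look at both distances again: at 33% of the stretch of the path in which the bonds change the electronic energy at B3LYP-D3(BJ)/def2-SVP in the gas phase is 53.7 kcal/mol above the minimum at the reactant end of the path, with C8-O1 at 1.88 Å (bond order 0.39), C8-N4 at 1.78 Å (0.51). Judged by how far the bond changes have come, the transition state is central.

For the height of the shift the path itself has a barrier of 53.7 kcal/mol in electronic energy above the minimum at the reactant end of the path at B3LYP-D3(BJ)/def2-SVP in the gas phase. A single-point energy on the same geometries yields a barrier of 56.2 kcal/mol in electronic energy above the minimum at the reactant end of the path at ωB97M-V/def2-TZVP//B3LYP-D3(BJ)/def2-SVP in the gas phase.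

What about the question of stages? Along the path the bonds change in one stage. For each bond we can mark the midpoint of its own change: C8-N4 reaches half of its change at 37% of the stretch of the path in which the bonds change, and C8-O1 reaches half of its change at 44% of that stretch.

What remains is the product end of the stretch. There we look at what is left between the methyl carbon and N4, and at the new link to O1: at 96% of the stretch of the path in which the bonds change the electronic energy at B3LYP-D3(BJ)/def2-SVP in the gas phase is 15.9 kcal/mol above the minimum at the reactant end of the path, with C8-O1 at 1.63 Å (bond order 0.90), C8-N4 at 1.99 Å (0.04).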